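The vinyl member is `C=C[N:1]=[N+:9]=[N-:5].C[C:7](C)=[CH2:3]>>C=C[N:1]1[N:9]=[N:5][C:7](C)(C)[CH2:3]1`, and the methyl member is `C[N:1]=[N+:9]=[N-:5].C[C:7](C)=[CH2:3]>>C[N:1]1[N:9]=[N:5][C:7](C)(C)[CH2:3]1`. Taken from left to right as drawn, each of the two reactions is a 1,3-dipolar cycloaddition of an azide to an alkene. Both members have the same alkene on the left-hand side, with a methylene end at C3 and two methyl groups on C7. Beside it stands an azide, a chain of the three nitrogen atoms N1, N9 and N5, with a formal positive charge on N9 and a formal negative charge on N5. The right-hand side of each reaction is one neutral molecule with a ring of five atoms: N1 is bonded to N9, N9 to N5, N5 to C7, C7 to C3 and C3 to N1. Two bonds form, N1-C3 and N5-C7. N1-N9 drops to a single bond, and C3-C7 drops to a single bond. The one changed group is a vinyl group in the vinyl member and a methyl group in the methyl member. On the left-hand side it sits on N1, an atom whose bonds change, at the end of the azide chain; on the right-hand side it sits on N1 as a ring atom. Two reaction energies within 1.0 kcal/mol of each other are too close to call; otherwise the more negative one is named as the lower; the reaction energies compared are electronic ones, from the single level B3LYP-D3(BJ)/def2-SVP; for both members the reaction energy is taken between the separate, relaxed molecules of the two sides, right-hand side less left-hand side; in the solvent model no structure is relaxed again: reactants and products stand as optimised in the gas phase. The vinyl member has a reaction energy of -31.3 kcal/mol in the gas phase, the methyl member one of -29.0 kcal/mol: a difference of 2.3 kcal/mol, and the vinyl member lies lower. In a conductor-like polarizable continuum model of toluene, -32.4 kcal/mol is computed as the reaction energy of the vinyl member, -29.7 kcal/mol as that of the methyl member, so that the vinyl member lies 2.7 kcal/mol lower. On paper, the methyl member's reaction forwards and the vinyl member's backwards add up to an exchange, whose energy is the methyl member's reaction energy less the vinyl member's. Between the gas phase and the conductor-like model of toluene the shifts in reaction energy are -1.1 kcal/mol for the vinyl member, -0.7 kcal/mol for the methyl member; the difference was +2.3 kcal/mol and becomes +2.7 kcal/mol: a change of 0.4 kcal/mol. For this class the count runs over 837 pairs, which draw on 758 reactions: by size, reaction energies shift by 0.5 kcal/mol in the median and differences change by 0.3 kcal/mol; eight in ten differences change by no more than 0.7 kcal/mol; of 574 pairs with a lower member in the gas phase, that member is still the lower in the conductor-like model of toluene in 541, the other one in none, and the call is too close in 33; the pairs counted for the class include this pair. Given a further pair from this class, carry the difference in the gas phase over unchanged; eight times out of ten the difference in the conductor-like model of toluene lies within 0.7 kcal/mol of that; the ranking is kept in 541 of 574 ranked pairs; one reaction energy alone shifts by 0.5 kcal/mol in the median, more than the 0.3 kcal/mol of a difference but short of double; the 0.7 kcal/mol reflects how the differences scatter, not how accurate the continuum model is. The rule, applied to this pair, misses by 0.4 kcal/mol, within the 0.7 kcal/mol allowed; and the vinyl member keeps the lower reaction energy from the gas phase to the conductor-like model of toluene.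

How often such an estimate holds was counted on some computed cases of the class; for further cases it may hold less often.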